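`COC(OC)[C:6](=[C:3]=[O:5])[C:4](C)=[O:7].C[C:9]#[CH:2]>>COC(OC)[c:6]1[c:3](=[O:5])[cH:2][c:9](C)[o:7][c:4]1C`

`COC(OC)[C:6](=[C:3]=[O:5])[C:4](C)=[O:7].CO[C:9]#[CH:2]>>COC(OC)[c:6]1[c:3](=[O:5])[cH:2][c:9](OC)[o:7][c:4]1C`

Read from left to right, both reactions drawn here are of one class: each is a [4+2] cycloaddition of an alpha-oxoketene with an alkyne to a 4H-pyran-4-one.

Both reactions start from one alpha-oxoketene. In this molecule C6 is joined by a double bond to the ketene carbon C3, and C3 carries O5 through a second double bond. C6 also bears a dimethoxymethyl group and the acetyl carbon C4, which holds a methyl group and the carbonyl oxygen O7. The atoms O7, C4, C6 and C3 form the chain that reacts. The partner in each reaction is a terminal alkyne, with C9 and C2 joined by a triple bond and a hydrogen on C2. In both the methyl member and the methoxy member, two bonds form: O7-C9 and C3-C2. No bond breaks as drawn. C6-C3 drops to a single bond, O7-C4 drops to a single bond, C4-C6 rises to a double bond, and C9-C2 becomes a double bond. The one group that differs stands on C9: a methyl group in the methyl member, and a methoxy group, attached through its oxygen, in the methoxy member. C9 gains the new bond to O7, so the changed group sits directly on a reacting atom. Each product holds a six-membered ring with one ring oxygen. Around the ring stand O7, C4, C6, C3, C2 and C9. O5 is the carbonyl oxygen on C3, and the substituents on C2, C4, C6 and C9 stay in place.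

The energies at both levels rest on the geometries optimised at B3LYP-D3(BJ)/def2-SVP; two barriers that lie 1.0 kcal/mol or less apart count as too close to call; the kind of energy and the medium stay the same throughout: electronic energy, in the gas phase; either member's barrier starts from the separated molecules.

The barriers at B3LYP-D3(BJ)/def2-SVP are 13.7 kcal/mol for the methyl member and 6.3 kcal/mol for the methoxy member; the methoxy member's is the lower by 7.4 kcal/mol.

For the methyl member the barrier at ωB97M-V/def2-TZVP is 20.8 kcal/mol, for the methoxy member it is 13.2 kcal/mol: the two lie 7.6 kcal/mol apart, and the methoxy member has the lower barrier.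

With the change of level the methyl member's barrier moves by +7.1 kcal/mol and the methoxy member's by +6.9 kcal/mol; the gap between the two, counted as the methoxy member's barrier less the methyl member's, changes from -7.4 kcal/mol to -7.6 kcal/mol, by 0.2 kcal/mol.

Among 299 counted pairs that 216 reactions of the class form, barriers move by 7.6 kcal/mol in the median, gaps by 0.5 kcal/mol, each taken without its sign; in eight of ten pairs the gap moves by 0.9 kcal/mol at most; of the 196 pairs whose gap is called at B3LYP-D3(BJ)/def2-SVP, the order is kept at ωB97M-V/def2-TZVP by 168, turned round by none and too close to call for 28; this pair is among those counted.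

Where a further pair of the class comes in, the gap at B3LYP-D3(BJ)/def2-SVP stands for the gap at ωB97M-V/def2-TZVP, give or take 0.9 kcal/mol in eight cases of ten; the barriers themselves move at least twice as far: 7.6 kcal/mol in the median against 0.5 kcal/mol; these numbers leave aside how near either level comes to the truth.

For this pair the gap's move is 0.2 kcal/mol: within the 0.9 kcal/mol of eight in ten; and the order stands: the lower barrier is the methoxy member's at B3LYP-D3(BJ)/def2-SVP and at ωB97M-V/def2-TZVP.

How often such an estimate holds was counted on some computed cases of the class; for further cases it may hold less often.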